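`C[C:6]#[C:9]C.C[B:3](C)[Br:4]`

C6-B3 forms, C9-Br4 forms and B3-Br4 breaks in this step: `C[C:6]#[C:9]C.C[B:3](C)[Br:4]>>C/[C:6](=[C:9](\C)[Br:4])[B:3](C)C`. As drawn, from left to right, this step is a haloboration of an alkyne, boron and the halogen adding to one side over four centres. On the left stands a four-carbon alkyne, with C6 and C9 joined by the triple bond and one methyl group on each. Its partner is bromodimethylborane, in which B3 carries two methyl groups and Br4. On the right stands one molecule, a bromoalkene with a dimethylboryl group. Br4 passes from B3 to C9. On the product side, C6 and C9 are joined by a double bond. C6 holds B3 and its methyl group, and C9 holds Br4 and its methyl group. B3 is bonded to three carbons: C6 and the two methyl carbons. The methyl groups on C6 and C9 stand cis across the double bond. The geometries come from B3LYP-D3(BJ)/def2-SVP and stay the same at both levels; all energies are electronic energies in the gas phase; a reaction energy is the difference between the separate, relaxed molecules of the two sides. At B3LYP-D3(BJ)/def2-SVP this step's reaction energy is -12.4 kcal/mol; at ωB97M-V/def2-TZVP it is -9.8 kcal/mol: the reaction energy shifts by +2.6 kcal/mol. Over 62 counted steps of this class, the median shift is +3.8 kcal/mol and eight of ten fall between +2.6 kcal/mol and +4.3 kcal/mol; among those counted, this step lies at the lower end of that span. With a further step of this class in hand, the estimate of the reaction energy at ωB97M-V/def2-TZVP is the value at B3LYP-D3(BJ)/def2-SVP plus 3.8 kcal/mol, usually to within 1.2 kcal/mol (how far the span above reaches from its median); that margin is on the change of level alone. Applied to this step, the rule turns -12.4 kcal/mol into -8.6 kcal/mol (plus 3.8 kcal/mol), against -9.8 kcal/mol at ωB97M-V/def2-TZVP; 1.2 kcal/mol apart, inside the margin.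

How often such an estimate holds was counted on some computed cases of the class; for further cases it may hold less often.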